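`C=[CH:8][C:9](C)(C(N)[CH:7]=[O:2])[OH:5]`

Two bonds have to be made, C7-C8 and O2-H5, and two have to be broken, C9-C8 and O5-H5. The reactant `C=[CH:8][C:9](C)(C(N)[CH:7]=[O:2])[OH:5]` carries a vinyl group, a methyl group and a hydroxyl group on the carbinol carbon C9; the neighbouring carbon bears an amino group and the aldehyde C7. In the product `C=[CH:8][CH:7](C(N)[C:9](C)=[O:5])[OH:2]` the vinyl carbon C8 is attached to C7, and the former H5 is attached to O2. As drawn, C9-O5 rises to a double bond, giving a methyl ketone, while C7-O2 drops to a single bond, giving a secondary alcohol. The whole change is written `C=[CH:8][C:9](C)(C(N)[CH:7]=[O:2])[OH:5]>>C=[CH:8][CH:7](C(N)[C:9](C)=[O:5])[OH:2]`. At the saddle point the reacting atoms form a ring of six atoms. The saddle point and the minima on both sides of it were optimised at B3LYP-D3(BJ)/def2-SVP in the gas phase; every other level discussed below is a single point on those geometries.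

What remains open is a matter of numbers. How high is the barrier for moving a vinyl group and a proton in the same step? By how much does that number differ when these geometries are evaluated at another level? And what energy separates the two ends of the path? A convention is needed for what comes next: barriers are counted from the minimum at the reactant end of the path; unless something else is named they are given in electronic energy, in the gas phase, at B3LYP-D3(BJ)/def2-SVP.

The shifts are taken up ahead of the absolute values, beginning with the level that omits the dispersion correction. In electronic energy in the gas phase, the change from B3LYP-D3(BJ)/def2-SVP to B3LYP/def2-SVP//B3LYP-D3(BJ)/def2-SVP moves the barrier, counted from the minimum at the reactant end of the path, by 0.3 kcal/mol, which counts as about the same. The next level in the series combines another functional with another basis set, and in electronic energy in the gas phase, the change from B3LYP-D3(BJ)/def2-SVP to M06-2X/def2-TZVP//B3LYP-D3(BJ)/def2-SVP raises the barrier, counted from the minimum at the reactant end of the path, by 3.3 kcal/mol. For the remaining level, in electronic energy in the gas phase, the change from B3LYP-D3(BJ)/def2-SVP to ωB97M-V/def2-TZVP//B3LYP-D3(BJ)/def2-SVP raises the barrier, counted from the minimum at the reactant end of the path, by 3.8 kcal/mol.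

With the shifts stated, the barriers themselves can be set out for this one saddle point: with the saddle point and the minima on both sides kept as optimised at B3LYP-D3(BJ)/def2-SVP, the barrier in electronic energy above the minimum at the reactant end of the path in the gas phase comes to 54.0 kcal/mol at B3LYP-D3(BJ)/def2-SVP, 54.3 kcal/mol at B3LYP/def2-SVP, 57.4 kcal/mol at M06-2X/def2-TZVP and 57.9 kcal/mol at ωB97M-V/def2-TZVP.

The reaction energies are a separate matter and are given in the same order of levels. At the geometry's own level the calculation gives a -5.4 kcal/mol reaction energy in electronic energy between the minima at the two ends of the path at B3LYP-D3(BJ)/def2-SVP in the gas phase. The single point that omits the dispersion correction yields a -5.9 kcal/mol reaction energy in electronic energy between the minima at the two ends of the path at B3LYP/def2-SVP//B3LYP-D3(BJ)/def2-SVP in the gas phase. Next comes a -4.8 kcal/mol reaction energy in electronic energy between the minima at the two ends of the path at M06-2X/def2-TZVP//B3LYP-D3(BJ)/def2-SVP in the gas phase. The series closes with a -4.6 kcal/mol reaction energy in electronic energy between the minima at the two ends of the path at ωB97M-V/def2-TZVP//B3LYP-D3(BJ)/def2-SVP in the gas phase.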